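As drawn in `C/[C:1](O)=[CH:9]\[O:8][C:4](N)=O>>C[C@@:1](O)([C:4](N)=O)[CH:9]=[O:8]`, C1 carries a methyl group and a hydroxyl group and is double-bonded to C9, which carries one hydrogen and O8; O8 links C9 to C4, the carbonyl carbon of a carbamate whose nitrogen is an unsubstituted amino group. Sorted by what happens to the bonds, this step stands with steps that start from one molecule, from a public data set, recomputed alike, in which likewise a carbon-carbon bond forms, a carbon-oxygen bond breaks, a carbon-oxygen single bond becomes a double bond and a carbon-carbon double bond becomes a single bond. For the class it counts which bonds change and which of them share an atom, nothing else in the molecule; no member has more than 10 non-hydrogen atoms. The reactant is an enol with the carbamate oxygen on its second alkene carbon, and C4 and C1 are joined in it through O8 and C9, a path of three bonds. The new bond C4-C1 forms between the carbamate carbonyl carbon and the enol carbon that bears the hydroxyl group. C4-O8 breaks, which parts the carbamoyl unit from the oxygen that tied it to C9. C9-O8 rises to a double bond, and C1-C9 drops to a single bond. At the saddle point the reacting atoms C1, C9, O8 and C4 form a ring of four atoms. In the product, C1 has four neighbours and is a stereocentre, bearing a primary amide through C4 and an aldehyde through C9, and O8 is the aldehyde oxygen. Electronic energies in the gas phase, barriers from the minimum at the reactant end of the path; both levels on geometries from B3LYP-D3(BJ)/def2-SVP. This step's barrier is 62.0 kcal/mol at B3LYP-D3(BJ)/def2-SVP and 64.8 kcal/mol at ωB97M-V/def2-TZVP: it moves by +2.8 kcal/mol. Of its class 82 steps are computed alike: for them that move has a median of +1.4 kcal/mol, and eight of ten lie between -0.2 kcal/mol and +2.8 kcal/mol: this step lies at the upper edge of that span. Here the allowance outweighs the class's median move, +1.4 kcal/mol; the barrier at ωB97M-V/def2-TZVP of a next step computed alike is estimated by its barrier at B3LYP-D3(BJ)/def2-SVP with the class's median added, give or take 1.6 kcal/mol: it held in eight of ten or more of these steps. With nothing added this step's barriers at B3LYP-D3(BJ)/def2-SVP and at ωB97M-V/def2-TZVP lie 2.8 kcal/mol apart; the class's median added gives a sum of 63.4 kcal/mol, 1.4 kcal/mol away: within the allowance. This step is one of the 82 steps counted.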